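The forecaster thought of a four-centre exchange when it saw `[H]/N=[C:1](/C)[NH2:6].C/[N:5]=[CH:7]/O>>[H]/N=[C:1](/C)[N:5](C)[C@H:7](O)[NH2:6]`. I want the drawing straight before I go on. Partner A is `C/[N:5]=[CH:7]/O`, which bears N5 and C7, and partner B is `[H]/N=[C:1](/C)[NH2:6]`, which bears C1 and N6. On the left, N6 sits on C1 and N5 carries a double bond to C7. On the right, N6 sits on C7 and N5 sits on C1. Two bonds form, C7-N6 and N5-C1. C1-N6 breaks. C7-N5 drops to a single bond. The four atoms C1, N6, C7 and N5 make the ring of the exchange. That much I can read off the structures.

Now the reasoning of the forecaster, step by step. It reasoned that an exchange through four heavy atoms would be electronically unfavourable. It thought the amidine carbon C1 would be electron rich and a poor electrophile. It assumed the amino group would leave poorly without protonation. It concluded that the barrier would have to pay for all of this. Next came the shape. The forecaster argued that the product should lie uphill of the reactants. It inferred that the transition state should resemble the product. The forecaster pictured the breaking C1-N6 bond as considerably stretched. It pictured the forming N5-C1 bond as already fairly short. A late structure was its last word.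

I go to the calculation now, one bond at a time. I take C1-N6. The path opens with a C1-N6 distance of 1.39 Å at the reactant end of the path, and the saddle point has a C1-N6 distance of 1.61 Å at the transition state. The forecast of 2.05 Å for C1-N6 came out 0.44 Å too long.

Then N5-C1. The product end carries an N5-C1 distance of 1.41 Å at the product end of the path, and the saddle point has an N5-C1 distance of 1.99 Å at the transition state. The forecast of 1.72 Å for N5-C1 came out 0.27 Å too short.

The third bond is C7-N6. The optimised structure has a C7-N6 distance of 1.59 Å, and the product end has a C7-N6 distance of 1.44 Å at the product end of the path.

Lengths are settled, so I move to the electrons. One convention comes in here: by bond order is meant the Wiberg bond order in the IAO basis, by charge the IAO charge, at B3LYP-D3(BJ)/def2-SVP. At the saddle point I read a bond order of 0.77 for C7-N6 at the transition state, a bond order of 0.39 for N5-C1 and a bond order of 0.74 for C1-N6. The drawn double bond shows a bond order of 1.17 for C7-N5. How far has each bond come? C7-N6 has made 76% of its change in bond order. N5-C1 has made 35% of its change in bond order, and C1-N6 has made 36% of its change in bond order. On average the three forming and breaking bonds stand at 49% of their change in bond order. The blind forecast that the transition state would be late does not hold: this is a central transition state.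

What about the course of the path? The path has a single stage. Along the path N5-C1 and C1-N6 change together, and along the path C7-N6 changes before C1-N6. The motion at the saddle point comes with a single imaginary frequency of 382i cm-1. I note one share of it: of the stretching of the three forming and breaking bonds in the imaginary mode, N5-C1 makes up 62%.

Charge is my next stop. N5 carries a charge of -0.33 e on N5 at the reactant end of the path and a charge of -0.48 e on N5 at the transition state. N6 carries a charge of -0.50 e on N6 at the reactant end of the path and a charge of -0.31 e on N6 at the transition state. Between the molecules, partner A has taken up 0.22 e of charge at the transition state, and partner B has given up 0.22 e of charge at the transition state.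

Now I price the step. Barriers are counted from the complex of the two partners; unless something else is named they are given in electronic energy, in the gas phase, at ωB97M-V/def2-TZVP//B3LYP-D3(BJ)/def2-SVP. Bending the molecules comes at a cost. Partner A needs 31.6 kcal/mol of electronic energy to distort partner A into its transition-state shape at B3LYP-D3(BJ)/def2-SVP in the gas phase. Partner B needs 26.8 kcal/mol of electronic energy to distort partner B into its transition-state shape at B3LYP-D3(BJ)/def2-SVP in the gas phase. Once bent, the two meet with an electronic interaction energy of -8.8 kcal/mol between the two distorted partners at the transition state at B3LYP-D3(BJ)/def2-SVP in the gas phase.

One figure remains, the climb over the whole step. The calculation arrives at a barrier in electronic energy above the complex of the two partners at ωB97M-V/def2-TZVP//B3LYP-D3(BJ)/def2-SVP in the gas phase that comes to 56.7 kcal/mol. The blind forecast of 48.0 kcal/mol for the barrier in electronic energy above the complex of the two partners at ωB97M-V/def2-TZVP//B3LYP-D3(BJ)/def2-SVP in the gas phase came out 8.7 kcal/mol too low.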